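Which bonds change in this step, and how high is its barrier?

Look first at the groups around the reacting atoms in the reaction as drawn: `[C:1]([O:9][C:2](N(c1ncc(C)n(CC(NCc2cc3c([nH]nc3N)cc2)=O)c1=O)CC1(c2ccc(cc2)F)CC1)=[O:6])(C)(C)[CH3:3]>>O=c1c(N(CC2(c3ccc(F)cc3)CC2)[C:2](=[O:9])[OH:6])ncc(C)n1CC(=O)NCc1ccc2c(c(n[nH]2)N)c1.C[C:1](=[CH2:3])C`. C2 is a carbonyl carbon. It bears O6 as its double-bonded oxygen, O9 as its single-bonded oxygen, and a nitrogen that also carries a ring and a methylene group. O9 links C2 to C1, a tertiary carbon with three methyl groups. C3 is one of those methyl carbons, and H3 is one of its hydrogens.

Read left to right, the step is a loss of isobutene from a tert-butyl carbamate.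

As drawn, O6-H3 forms, while O9-C1 and C3-H3 break. Between reactant and products, C2-O6 drops to a single bond, C2-O9 rises to a double bond, and C1-C3 becomes double.

The forecaster reasoned that the tertiary carbon C1 would stabilise positive charge well. It expected O9-C1 to be long and to stretch far ahead of the proton transfer. It pictured a tert-butyl cation held against a carbamate anion at the saddle point. The forecaster argued that the carboxylate-like unit would be a strong base. H3 should sit between C3 and O6, slightly nearer O6.

For the barrier, the forecaster reasoned that the nitrogen on C2 would make O6 more basic. It thought the ring on that nitrogen would divert the lone pair and help carry the negative charge. It expected nothing to stabilise the charge separation in the gas phase. It judged the entropy contribution to be small because the cyclic transition state should freeze few motions.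

Now the calculated structures. For comparison with the saddle point, the calculation yields an O9-C1 length of 1.46 Å at the path's start and C3-H3 at 1.09 Å at the path's start. The transition state shows O6-H3 at 1.38 Å and O9-C1 at 2.17 Å and C3-H3 at 1.26 Å. H3 lies nearer C3, so the guess that it would sit slightly nearer O6 did not hold. Take the carbon-oxygen distance: the guess of 2.35 Å for O9-C1 is 0.18 Å longer than the calculated value. The forecast of 1.30 Å for O6-H3 is 0.08 Å shorter than the calculated value. The new bond comes out with an O6-H3 separation of 0.98 Å at the path's product end.

Before the bond orders, note that GFN2-xTB gave the bond orders, of Wiberg's kind. Of the bonds that form or break, the computation finds an O6-H3 bond order of 0.29 at the saddle, an O9-C1 bond order of 0.21 and a C3-H3 bond order of 0.53. Next to them stand a C2-O6 bond order of 1.34, a C2-O9 bond order of 1.45 and a C1-C3 bond order of 1.37.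

That leaves the height of the step. OrbMol v2 (a neural network potential) produced the geometries and energies. The potential approximates ωB97M-V/def2-TZVPD. Electronic energies were corrected by a small network taught on like steps at the potential's target DFT level. Counting starts at the starting minimum, with gas-phase free energy (1 atm, 298 K, low modes treated after Grimme). This step has an activation barrier of 37.7 kcal/mol. The blind guess of 36.0 kcal/mol for the barrier lies 1.7 kcal/mol under the calculated value. For the products, the calculation returns a reaction energy that comes to 10.1 kcal/mol from start to end of the path, with the products still together as one complex. The barrier belongs to one initial conformer. The thermal terms stem from the uncorrected potential.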